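`COc1c2c(c([C:6](/[CH:8]=[CH:4]/c3occc3)=O)cc1)OC(C)(C=C2)C.C[S-:7]`

In the substrate as drawn, the carbonyl carbon C6 carries a benzene ring with a methoxy group and a fused ring that holds an oxygen atom. C8, with one hydrogen, joins C6 to C4 and forms a double bond to C4, and C4 carries a furan ring. The methanethiolate brings S7 with a methyl group and a negative charge. The step as drawn is `COc1c2c(c([C:6](/[CH:8]=[CH:4]/c3occc3)=O)cc1)OC(C)(C=C2)C.C[S-:7]>>COc1c2c(c(cc1)/[C:6]([O-])=[CH:8]\[C@H:4]([S:7]C)c1occc1)OC(C)(C=C2)C`. Read left to right, the step is a conjugate addition of a thiolate to an unsaturated carbonyl compound. C4-S7 forms, C8-C4 drops to a single bond and C6-C8 becomes a double bond, the carbonyl C=O drops to a single bond, and the negative charge is drawn on the oxygen on C6.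

The forecaster was shown the structures, the changing bonds, the method and what was asked, and no number. The forecaster reasoned that the barrier would reflect the cost of moving charge from a concentrated sulfur anion into the delocalised acceptor. It reasoned that the methoxy group and the ring oxygen would make C4 less electrophilic, and it thought that conjugation with the furan ring would do the same. The forecaster argued that in the gas phase there would be nothing to shed ahead of the attack. The forecaster expected the forming C4-S7 bond at the transition state to remain much longer than a finished bond, because long soft sulfur contacts should be typical of such structures. A neural network potential named OrbMol v2 provided the structures and energies. The potential imitates ωB97M-V with def2-TZVPD. Energies and geometries both include a correction from a small network taught on like steps at the potential's target DFT level.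

Bond orders (Wiberg) and charges are those of GFN2-xTB. The calculation gives C4-S7 measuring 2.66 Å in the transition state, with C4-S7 with a bond order of 0.26. The forecast of 2.40 Å for C4-S7 lay 0.26 Å too short. The two bonds of the carbon framework appear in the same structure as C8-C4 with a bond order of 1.53 and C6-C8 with a bond order of 1.18. In the product, the new bond shows C4-S7 measuring 1.92 Å at the product end.

How high is the step? Barriers are counted from the complex of the two partners, as gas-phase electronic energy. The climb comes out as a barrier of 10.9 kcal/mol. The blind forecast of 7.0 kcal/mol for the barrier came out 3.9 kcal/mol too low. On the product side stands a 6.9 kcal/mol reaction energy, from one end of the path to the other. The barrier counts from one arrangement and conformer of the partners, and a lower one is not ruled out. The saddle point lies below the separated partners.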